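`N#CC[N:7]=[N+:9]=[N-:1].CCOC(=O)[C:8]#[CH:6]`

A cyanomethyl group sits on N7 of the azide `N#CC[N:7]=[N+:9]=[N-:1]`, and an ethyl ester group sits on C8 of the alkyne `CCOC(=O)[C:8]#[CH:6]`, whose other alkyne carbon, C6, bears one hydrogen. The step is `N#CC[N:7]=[N+:9]=[N-:1].CCOC(=O)[C:8]#[CH:6]>>CCOC(=O)[c:8]1[n:1][n:9][n:7](CC#N)[cH:6]1`. As drawn, from left to right, this step is a 1,3-dipolar cycloaddition of an azide to an alkyne. The azide is a chain of three nitrogen atoms, N7, N9 and N1, drawn with a formal positive charge on N9 and a formal negative charge on N1. C6 and C8 are joined by a triple bond, and C8 is bonded to the carbonyl carbon of the ester. Two bonds form, N7-C6 and N1-C8, each between an end of the azide chain and one alkyne carbon. The product `CCOC(=O)[c:8]1[n:1][n:9][n:7](CC#N)[cH:6]1` is a triazole with a ring of five atoms, in the sequence C8, N1, N9, N7, C6. N7-N9, N9-N1 and C6-C8 stand in that ring. The structures are the gas-phase ones throughout, and a solvent model is laid on them in single-point calculations; barriers are told in electronic energy, at B3LYP-D3(BJ)/def2-SVP; every barrier is taken from the separated molecules. The barrier of this step is 11.4 kcal/mol in the gas phase, 11.8 kcal/mol in a conductor-like polarizable continuum model of acetonitrile: a change of +0.4 kcal/mol. With 486 steps of this class counted, a median shift of +2.0 kcal/mol is found, and a span of +1.0 kcal/mol to +3.1 kcal/mol for eight of ten; this step is one of the counted; it lies below that span. Where a further step of this class comes in, the barrier in the gas phase plus 2.0 kcal/mol serves as the estimate of the one in the conductor-like model of acetonitrile, plus or minus 1.1 kcal/mol, the farthest that the span runs from its median; no error of a continuum model is in that margin, only the spread of the shift; more than half of the median shift is margin here (1.1 kcal/mol of 2.0 kcal/mol): the direction carries to a further step, the size much less so. With this step's own numbers the rule reads 11.4 kcal/mol plus 2.0 kcal/mol, or 13.4 kcal/mol; computed in the conductor-like model of acetonitrile, the barrier is 11.8 kcal/mol; the gap, 1.6 kcal/mol, lies outside the margin; the barrier in the gas phase, left as it is, lies 0.4 kcal/mol from the value computed in the conductor-like model of acetonitrile: nearer than the rule's estimate.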